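Two bonds have to be made in `O=C1CC[N+:4](=[CH2:1])[N-:9]1.C/[CH:6]=[CH:3]\OC(F)(F)F>>C[C@H:6]1[CH2:1][N:4]2CCC(=O)[N:9]2[C@H:3]1OC(F)(F)F`, and they are C1-C6 and N9-C3. Nothing is broken outright, yet C1-N4 drops to a single bond and C6-C3 drops to a single bond.

As drawn, from left to right, this step is a 1,3-dipolar cycloaddition of an azomethine imine to an alkene.

Let us read the partners off the board. In the five-membered ring of the left-hand molecule, N4 carries the formal plus charge and the methylene end C1, and N9 carries the formal minus charge beside the carbonyl carbon. On the alkene, C6 bears the methyl group and C3 bears the oxygen with its trifluoromethyl group. The product has a second five-membered ring, made of C1, C6, C3, N9 and N4.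

We are looking at one saddle point, of exo shape. It and the minima on both sides are optimised at B3LYP-D3(BJ)/def2-SVP, and each further level is a single point on those geometries. How high does the saddle point stand at the level of the optimisation? What does each further level make of the barrier and of the reaction energy?

Unless something else is named, barriers are counted from the separated molecules and given in electronic energy, in the gas phase, at B3LYP-D3(BJ)/def2-SVP. The calculation gives a barrier that comes to 6.3 kcal/mol in electronic energy above the separated molecules at B3LYP-D3(BJ)/def2-SVP in the gas phase. For the whole step we write down a reaction energy that comes to -44.4 kcal/mol in electronic energy between the separate, relaxed molecules of the two sides at B3LYP-D3(BJ)/def2-SVP in the gas phase.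

Now we keep the functional and change the basis set. That single point yields a barrier that comes to 6.0 kcal/mol in electronic energy above the separated molecules at B3LYP-D3(BJ)/6-31G(d)//B3LYP-D3(BJ)/def2-SVP in the gas phase. Beside it on the board goes a reaction energy that comes to -43.8 kcal/mol in electronic energy between the separate, relaxed molecules of the two sides at B3LYP-D3(BJ)/6-31G(d)//B3LYP-D3(BJ)/def2-SVP in the gas phase. Set against B3LYP-D3(BJ)/def2-SVP, B3LYP-D3(BJ)/6-31G(d)//B3LYP-D3(BJ)/def2-SVP moves the barrier, counted from the separated molecules, by 0.3 kcal/mol: the two values count as about the same; both barriers are in electronic energy in the gas phase.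

Next we take a different functional, with two basis sets in turn. With the first of them we note a barrier that comes to 10.3 kcal/mol in electronic energy above the separated molecules at M06-2X/6-311+G(d,p)//B3LYP-D3(BJ)/def2-SVP in the gas phase. The whole step then carries a reaction energy that comes to -47.0 kcal/mol in electronic energy between the separate, relaxed molecules of the two sides at M06-2X/6-311+G(d,p)//B3LYP-D3(BJ)/def2-SVP in the gas phase. Set against B3LYP-D3(BJ)/def2-SVP, M06-2X/6-311+G(d,p)//B3LYP-D3(BJ)/def2-SVP raises the barrier, counted from the separated molecules, by 4.0 kcal/mol; both barriers are in electronic energy in the gas phase.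

We stay with that functional and take its second basis set. Here the computed value is a barrier that comes to 13.2 kcal/mol in electronic energy above the separated molecules at M06-2X/def2-TZVP//B3LYP-D3(BJ)/def2-SVP in the gas phase. We write next to it a reaction energy that comes to -43.4 kcal/mol in electronic energy between the separate, relaxed molecules of the two sides at M06-2X/def2-TZVP//B3LYP-D3(BJ)/def2-SVP in the gas phase. Set against B3LYP-D3(BJ)/def2-SVP, M06-2X/def2-TZVP//B3LYP-D3(BJ)/def2-SVP raises the barrier, counted from the separated molecules, by 6.9 kcal/mol; both barriers are in electronic energy in the gas phase.

Two functionals remain on our list, each with one basis set. The single point for the first of them gives us a barrier that comes to 10.0 kcal/mol in electronic energy above the separated molecules at PBE0-D3(BJ)/def2-TZVP//B3LYP-D3(BJ)/def2-SVP in the gas phase. For the whole step it has a reaction energy that comes to -45.3 kcal/mol in electronic energy between the separate, relaxed molecules of the two sides at PBE0-D3(BJ)/def2-TZVP//B3LYP-D3(BJ)/def2-SVP in the gas phase. Set against B3LYP-D3(BJ)/def2-SVP, PBE0-D3(BJ)/def2-TZVP//B3LYP-D3(BJ)/def2-SVP raises the barrier, counted from the separated molecules, by 3.7 kcal/mol; both barriers are in electronic energy in the gas phase.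

The last line on the board holds a barrier that comes to 12.0 kcal/mol in electronic energy above the separated molecules at ωB97M-V/def2-TZVP//B3LYP-D3(BJ)/def2-SVP in the gas phase. Under it we add a reaction energy that comes to -47.3 kcal/mol in electronic energy between the separate, relaxed molecules of the two sides at ωB97M-V/def2-TZVP//B3LYP-D3(BJ)/def2-SVP in the gas phase. Set against B3LYP-D3(BJ)/def2-SVP, ωB97M-V/def2-TZVP//B3LYP-D3(BJ)/def2-SVP raises the barrier, counted from the separated molecules, by 5.7 kcal/mol; both barriers are in electronic energy in the gas phase.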